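In `O=[C:6]=[C:1](F)F.FC(F)(F)[C:4]#[C:2]C1CCC1>>O=[C:6]1[C:1](F)(F)[C:2](C2CCC2)=[C:4]1C(F)(F)F`, two fluorine atoms sit on C1, and C1 stands next to C6, the carbon that holds the oxygen. In the other molecule a triple bond joins C4 and C2: C4 carries the trifluoromethyl group, C2 the cyclobutyl ring. The drawn product shows two new bonds, C1-C2 and C6-C4, and these close a ring of four carbon atoms. C1-C6 drops to a single bond, and C2-C4 to a double bond.

The step drawn here, read from left to right, is a [2+2] cycloaddition of a ketene with an alkyne to a cyclobutenone.

The saddle point and the minima on both sides were optimised at B3LYP-D3(BJ)/def2-SVP, and every other level here is a single point on those structures. How high is the barrier at the geometry's own level, and what does each other level give? Unless the sentence names something else, read every energy as electronic energy at B3LYP-D3(BJ)/def2-SVP in the gas phase and every barrier as measured from the separated molecules. For the saddle point, the calculation gives a 2.2 kcal/mol barrier above the separated molecules, in electronic energy at B3LYP-D3(BJ)/def2-SVP in the gas phase.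

What do the single points say about this barrier? The opening one yields a 6.6 kcal/mol barrier above the separated molecules, in electronic energy at B3LYP/6-31G(d)//B3LYP-D3(BJ)/def2-SVP in the gas phase. With a second basis set comes an 8.8 kcal/mol barrier above the separated molecules, in electronic energy at B3LYP/def2-SVP//B3LYP-D3(BJ)/def2-SVP in the gas phase. The next single point has a 6.1 kcal/mol barrier above the separated molecules, in electronic energy at M06-2X/6-311+G(d,p)//B3LYP-D3(BJ)/def2-SVP in the gas phase. After it stands a 5.2 kcal/mol barrier above the separated molecules, in electronic energy at B3LYP-D3(BJ)/def2-TZVP//B3LYP-D3(BJ)/def2-SVP in the gas phase. The series closes with a 0.0 kcal/mol barrier above the separated molecules, in electronic energy at B3LYP-D3(BJ)/6-31G(d)//B3LYP-D3(BJ)/def2-SVP in the gas phase, and that same single point, counted from the complex, has a 6.9 kcal/mol barrier above the complex of the two partners, in electronic energy at B3LYP-D3(BJ)/6-31G(d)//B3LYP-D3(BJ)/def2-SVP in the gas phase. One caution: in a basis of this size each partner borrows the other's basis functions once the two are close, which lowers the complex and the transition state by a few kcal/mol against the separated molecules (basis-set superposition).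

What energy separates the two sides of the step, with `O=C1C(C(F)(F)F)=C(C2CCC2)C1(F)F` on the right? At the geometry's own level, the calculation has a reaction energy that comes to -76.0 kcal/mol between the separate, relaxed molecules of the two sides, in electronic energy at B3LYP-D3(BJ)/def2-SVP in the gas phase. The single points on the minima open with a reaction energy that comes to -71.9 kcal/mol between the separate, relaxed molecules of the two sides, in electronic energy at B3LYP/6-31G(d)//B3LYP-D3(BJ)/def2-SVP in the gas phase. Next stands a reaction energy that comes to -69.8 kcal/mol between the separate, relaxed molecules of the two sides, in electronic energy at B3LYP/def2-SVP//B3LYP-D3(BJ)/def2-SVP in the gas phase. Then comes a reaction energy that comes to -73.0 kcal/mol between the separate, relaxed molecules of the two sides, in electronic energy at M06-2X/6-311+G(d,p)//B3LYP-D3(BJ)/def2-SVP in the gas phase. The series continues with a reaction energy that comes to -68.2 kcal/mol between the separate, relaxed molecules of the two sides, in electronic energy at B3LYP-D3(BJ)/def2-TZVP//B3LYP-D3(BJ)/def2-SVP in the gas phase. It closes with a reaction energy that comes to -78.1 kcal/mol between the separate, relaxed molecules of the two sides, in electronic energy at B3LYP-D3(BJ)/6-31G(d)//B3LYP-D3(BJ)/def2-SVP in the gas phase.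

How far does each barrier stand from the one at the geometry's own level? Take the levels in the same order. With B3LYP-D3(BJ)/def2-SVP as the reference, B3LYP/6-31G(d)//B3LYP-D3(BJ)/def2-SVP gives a barrier, counted from the separated molecules, that is 4.4 kcal/mol higher, in electronic energy in the gas phase. Next, with B3LYP-D3(BJ)/def2-SVP as the reference, B3LYP/def2-SVP//B3LYP-D3(BJ)/def2-SVP gives a barrier, counted from the separated molecules, that is 6.6 kcal/mol higher, in electronic energy in the gas phase. Then, with B3LYP-D3(BJ)/def2-SVP as the reference, M06-2X/6-311+G(d,p)//B3LYP-D3(BJ)/def2-SVP gives a barrier, counted from the separated molecules, that is 3.9 kcal/mol higher, in electronic energy in the gas phase. For the single point after that, with B3LYP-D3(BJ)/def2-SVP as the reference, B3LYP-D3(BJ)/def2-TZVP//B3LYP-D3(BJ)/def2-SVP gives a barrier, counted from the separated molecules, that is 3.0 kcal/mol higher, in electronic energy in the gas phase. Finally, with B3LYP-D3(BJ)/def2-SVP as the reference, B3LYP-D3(BJ)/6-31G(d)//B3LYP-D3(BJ)/def2-SVP gives a barrier, counted from the separated molecules, that is 2.2 kcal/mol lower, in electronic energy in the gas phase.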